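In `C[N:5]1[C:8](=[O:4])[C:2](=O)[C:7](Oc2ccccc2)=[C:1]1C(F)(F)F>>C/[N:5]=[C:1](\C(F)(F)F)[C:7](Oc1ccccc1)=[C:2]=O.[C-:8]#[O+:4]`, which bonds have to be made and broken, and what barrier does the calculation give for this step?

Two bonds break, N5-C8 and C8-C2, and four bonds change their order: N5-C1, C8-O4, C2-C7 and C7-C1. As drawn, from left to right, this step is a loss of carbon monoxide from a pyrrole-2,3-dione to an imidoylketene.

Look at the reactant. It has a five-membered ring of N5, C8, C2, C7 and C1. N5 is the ring nitrogen and carries a methyl group outside the ring. C8 is a carbonyl carbon, double-bonded to O4 and joined to N5 and C2. C2 is a second carbonyl carbon, and its oxygen carries no label, as that carbon-oxygen bond is absent from the list of changes. C7 carries a phenoxy group and C1 a trifluoromethyl group, and a double bond joins these two ring carbons. C1 is also bonded to N5, which closes the ring.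

Now take the changes in turn. Once N5-C8 and C8-C2 are broken, C8 and O4 stand apart from the rest as a molecule of carbon monoxide. C8-O4 is a triple bond there, drawn with a negative charge on C8 and a positive charge on O4. The ring is gone, and the other product is an open chain. N5-C1 rises to a double bond, and N5 now bears the methyl group and C1. C7-C1 drops to a single bond. C2-C7 rises to a double bond, and C2 is now the central carbon of a ketene unit, with double bonds to C7 and to its oxygen.

Electronic energies in the gas phase, barriers from the reactant at its lowest located minimum; both levels on geometries from B3LYP-D3(BJ)/def2-SVP. 47.4 kcal/mol at M06-2X/def2-TZVP, 47.4 kcal/mol at ωB97M-V/def2-TZVP: this step's barrier moves by 0.0 kcal/mol between the two. For that change the class's median is +0.1 kcal/mol over 176 steps computed alike; eight of ten lie between -0.3 kcal/mol and +0.5 kcal/mol; this step lies inside that span. A small median move, +0.1 kcal/mol: what counts on a next step of this class computed alike is the allowance, 0.4 kcal/mol around the barrier at M06-2X/def2-TZVP with the median added: it held in eight of ten or more of these steps. For this step the sum is 47.5 kcal/mol and the barrier at ωB97M-V/def2-TZVP 47.4 kcal/mol: 0.1 kcal/mol apart, within the allowance; with nothing added the two barriers lie 0.0 kcal/mol apart; this step is one of the 176 steps counted.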